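I make molecules for a living, so I read this one the way I read any scheme, from the drawn structures. At the reactant end of the path every bond is as drawn on the left here: `C[S@@:6](=O)[O:2][CH2:3][C:8](C=O)=[CH2:5]>>C[S@:6](=O)([CH2:5][C:8](C=O)=[CH2:3])=[O:2]`. The step drawn here, read from left to right, is a [2,3] rearrangement of an allyl sulfinate to an allyl sulfone.

Take the left side atom by atom. S6 carries a methyl group, one doubly bonded oxygen and O2. O2 is joined to the methylene carbon C3, C3 is joined to C8, and C8 holds the aldehyde group and a double bond to the methylene end C5. On the right side S6 carries the same methyl group and the same doubly bonded oxygen, and its other two partners are O2, now doubly bonded as well, and C5. C5 is a methylene carbon joined to C8 by a single bond, and the double bond from C8 runs out to C3. The atoms on the two sides are the same ones, so nothing leaves and nothing comes in; the aldehyde group and the methyl group ride along as drawn.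

The scheme asks for this: C5-S6 forms and C3-O2 breaks. C5-C8 drops to a single bond, C8-C3 rises to a double bond, and O2-S6 rises to a double bond. At the transition state S6, O2, C3, C8 and C5 form a ring of five atoms. The two pairs to watch are C5 with S6 and C3 with O2.

What follows is electronic energy at B3LYP-D3(BJ)/def2-SVP in the gas phase, with each barrier counted from the minimum at the reactant end of the path, wherever nothing else is named. By bond order is meant the Wiberg bond order in the IAO basis.

Where do C5-S6 and C3-O2 stand partway up the climb? The point at 24% of the stretch of the path in which the bonds change has an electronic energy at B3LYP-D3(BJ)/def2-SVP in the gas phase of 24.6 kcal/mol above the minimum at the reactant end of the path, with 2.47 Å for C5-S6 (bond order 0.17), 1.61 Å for C3-O2 (0.79).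

Where does the transition state lie? The transition state lies at 43% of the stretch of the path in which the bonds change.

What do C5-S6 and C3-O2 look like there? The point at 43% of the stretch of the path in which the bonds change has an electronic energy at B3LYP-D3(BJ)/def2-SVP in the gas phase of 31.3 kcal/mol above the minimum at the reactant end of the path, with 2.37 Å for C5-S6 (bond order 0.33), 1.90 Å for C3-O2 (0.47).

How high is the climb? The calculation gives a 31.3 kcal/mol barrier at B3LYP-D3(BJ)/def2-SVP in the gas phase, in electronic energy, above the minimum at the reactant end of the path. The same climb comes out as a 30.2 kcal/mol barrier at ωB97M-V/def2-TZVP//B3LYP-D3(BJ)/def2-SVP in the gas phase, in electronic energy, above the minimum at the reactant end of the path.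

Along the path the bonds change in one stage.

Is this transition state early, central or late? Early or late is judged here by the bond orders: on average the two forming and breaking bonds have come 47% of their way at the transition state (early under 40%, late over 60%), which makes it central; the place on the way, in per cent of the stretch, is a second measure.

And what do C5-S6 and C3-O2 look like towards the far end of the stretch? The point at 97% of the stretch of the path in which the bonds change has an electronic energy at B3LYP-D3(BJ)/def2-SVP in the gas phase of 9.8 kcal/mol above the minimum at the reactant end of the path, with 1.94 Å for C5-S6 (bond order 0.68), 2.52 Å for C3-O2 (0.05).

From the point at 97% of that stretch the energy has 10.7 kcal/mol yet to fall to the minimum at the product end of the path. The step comes with a reaction energy of -0.9 kcal/mol at B3LYP-D3(BJ)/def2-SVP in the gas phase, in electronic energy, between the minima at the two ends of the path. Oxidised sulfur needs a larger basis than def2-SVP. On the same geometries the more reliable ωB97M-V/def2-TZVP gives this step a reaction energy of -15.7 kcal/mol.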